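Starting from `COC(=O)[C:5](S(C)(=O)=O)=[N+:6]=[N-:7].c1coc([C:8]#[CH:3])c1>>COC(=O)[C@@:5]1(S(C)(=O)=O)[N:6]=[N:7][CH:3]=[C:8]1c1ccco1`, the bonds to make are C5-C8 and N7-C3, and no bond breaks outright. The step drawn here, read from left to right, is a 1,3-dipolar cycloaddition of a diazo compound to an alkyne.

Note to self, atom by atom. The diazo compound is `COC(=O)[C:5](=[N+:6]=[N-:7])S(C)(=O)=O`. Its diazo carbon is C5, drawn with a double bond to N6, and N6 has a double bond to N7; N6 carries the formal plus charge and N7 the formal minus charge. C5 has two other substituents: a methyl ester group, attached through its carbonyl carbon, and a methylsulfonyl group, attached through sulfur. There is no hydrogen on C5.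

The alkyne is `[CH:3]#[C:8]c1ccco1`, a terminal one. C8 and C3 are its two alkyne carbons, joined by the triple bond. C3 is the end carbon and carries the one hydrogen. C8 carries a furan ring, attached at the ring carbon next to the ring oxygen.

Now the pairing of the ends. C5, the carbon with the ester and sulfonyl groups, bonds to C8, the alkyne carbon with the furan ring. N7, the terminal nitrogen, bonds to C3, the alkyne carbon with the hydrogen. The two substituted carbons end up as neighbours.

The product is `COC(=O)[C@@:5]1(S(C)(=O)=O)[N:6]=[N:7][CH:3]=[C:8]1c1ccco1`, with a five-membered ring running C5, N6, N7, C3, C8 and back to C5. C5-N6 drops to a single bond. C8-C3 drops to a double bond. N6-N7 is drawn as a double bond on both sides of the arrow. The formal charges are gone in the product. C5 now has four single bonds, to N6, C8, the ester carbon and sulfur, and it is drawn as a stereocentre. The ester and sulfonyl groups remain on C5, the furan ring remains on C8, and the hydrogen remains on C3. As drawn, no bond inside the furan ring, the ester group or the sulfonyl group changes. At the saddle point the reacting atoms form a ring of five atoms, and the ester carbonyl group is s-trans to the reacting C5-N6 double bond.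

Counted from the complex of the two partners, the energies are electronic, at B3LYP-D3(BJ)/def2-SVP in the gas phase; how far a bond has come is measured by the share made of its change in Wiberg bond order from end to end of the path. The barrier comes to 23.8 kcal/mol, the reaction energy to -42.8 kcal/mol. The saddle point in numbers: C5-C8 2.36 Å (bond order 0.26) and N7-C3 2.07 Å (bond order 0.37). There the two forming bonds have come 29% of their way on the mean; in its class, 233 steps computed alike, the median is 27% and eight of ten lie between 23% and 30%: this step lies at the upper edge of that span. Of these steps the half with a reaction energy of -44.0 kcal/mol or under has its saddle points at a median of 25%, the other half at 28%: in this class the bonds have come less far at the saddle points of the more downhill steps; this step is of the less downhill half. Taken class by class, 87 classes computed alike: the classes' saddle points lie at a median of 27% in the third with the most downhill median reaction energies (-107.9 kcal/mol to -31.5 kcal/mol), 39% in the middle third, 51% in the third at the uphill end (-9.5 kcal/mol to +39.7 kcal/mol); this step's class, at -44.0 kcal/mol, belongs to the first third; for related steps textbooks know this direction, the more downhill the earlier the saddle point, as the Hammond postulate.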